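At the reactant end of the path stand the two partners, the azide `C[N:7]=[N+:1]=[N-:5]` and the isothiocyanate `CC[N:8]=[C:2]=[S:3]`, still unbonded. The step as drawn is `C[N:7]=[N+:1]=[N-:5].CC[N:8]=[C:2]=[S:3]>>CC/[N:8]=[c:2]1/[n:5][n:1][n:7](C)[s:3]1`. As drawn, from left to right, this step is a 1,3-dipolar cycloaddition of an organic azide to an isothiocyanate. This way round at the carbon-sulfur double bond is computed here as a rival to the others; whether partners of these two kinds take it in an experiment is not said here.

Read the azide from its methyl end. N7 carries the methyl group and is joined to N1, the central nitrogen, and N1 is joined to N5, the terminal nitrogen. In the drawing, N1 bears a formal positive charge and N5 a formal negative charge. In the isothiocyanate, C2 is the central atom, double-bonded to N8 on one side and to S3 on the other, and N8 carries the ethyl group.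

The drawing asks for two new bonds. N7-S3 forms, linking the methyl-bearing nitrogen of the azide to sulfur. N5-C2 forms, linking the terminal nitrogen to the central carbon. S3-C2, a double bond in the isothiocyanate, drops to a single bond in the drawn product, and so does N1-N7, a double bond in the azide. The drawn product holds a five-membered ring of one carbon, one sulfur and three nitrogens. Going round it, the atoms are C2, N5, N1, N7 and S3. N8 lies outside the ring and keeps its ethyl group.

Two conventions come in here. What follows is electronic energy at B3LYP-D3(BJ)/def2-SVP in the gas phase wherever nothing else is named, with each barrier counted from the complex of the two partners. By bond order is meant the Wiberg bond order in the IAO basis, by charge the IAO charge.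

The distances to read along the path are those between N7 and S3 and between N5 and C2, the two pairs of atoms that are unbonded at the reactant end. 24% into the stretch of the path in which the bonds change, the electronic energy at B3LYP-D3(BJ)/def2-SVP in the gas phase stands at 33.0 kcal/mol above the complex of the two partners; N7-S3 is 2.51 Å long (bond order 0.14), N5-C2 is 2.19 Å long (0.20).

Where does the transition state lie? The transition state lies at 42% of the stretch of the path in which the bonds change.

How high does it stand? The climb to it comes out as a barrier of 37.7 kcal/mol in electronic energy above the complex of the two partners at B3LYP-D3(BJ)/def2-SVP in the gas phase. Beside it stands a barrier of 39.9 kcal/mol in electronic energy above the complex of the two partners at ωB97M-V/def2-TZVP//B3LYP-D3(BJ)/def2-SVP in the gas phase.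

The transition state can also be placed by the bond orders of N7-S3 and N5-C2. How far have these two forming bonds come there? The two forming bonds have made 38% of their change in bond order at the transition state, on average: by that measure (under 40% early, over 60% late) it is early; where it lies on the way, in per cent of the stretch, is another measure. As for the course of the path, along the path the bonds change in one stage.

Beyond the transition state, N7-S3 and N5-C2 are again the bonds to read. 76% into the stretch of the path in which the bonds change, the electronic energy at B3LYP-D3(BJ)/def2-SVP in the gas phase stands at 21.8 kcal/mol above the complex of the two partners; N7-S3 is 2.07 Å long (bond order 0.74), N5-C2 is 1.50 Å long (0.97).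

At 76% of that stretch the path is not yet at its end: the energy there lies 19.7 kcal/mol above the minimum at the product end of the path. The calculation gives a reaction energy in electronic energy between the minima at the two ends of the path at B3LYP-D3(BJ)/def2-SVP in the gas phase that comes to 2.1 kcal/mol.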